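`[CH-:8]=[NH2+:1].[H]/N=[C:5](/ON)[NH:4]C`

At the saddle point the reacting atoms C8, N4 and C5 form a ring of three atoms, and every bond that forms or breaks in this step lies in that ring. The reactants are `[CH-:8]=[NH2+:1]`, whose carbon C8 is drawn with a negative formal charge next to the positively charged N1, and `[H]/N=[C:5](/ON)[NH:4]C`, in which C5 carries an imine nitrogen, an oxygen bound to an amino group, and the methylamino nitrogen N4. In the product `[H]/N=[C:5](/ON)[CH:8]([NH:4]C)[NH2:1]` C8 stands between C5 and N4. Two bonds are made at C8: C8-C5 forms and C8-N4 forms. The link N4-C5 breaks. C8-N1, drawn double in the reactant, drops to a single bond, and the formal charges on C8 and N1 are gone in the product. The carbon C8 has thus been inserted into the bond between C5 and its methylamino group, while N1 ends as a plain amino group on C8.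

How high is the barrier of this insertion, and how does the number move when other levels are applied to the same set of stationary points? The convention comes before any energy: the level is B3LYP-D3(BJ)/def2-SVP in the gas phase and the energies are given in electronic energy, unless something else is named; a barrier is counted from the separated molecules. For the geometry's own level the calculation gives a barrier in electronic energy above the separated molecules at B3LYP-D3(BJ)/def2-SVP in the gas phase that comes to 14.6 kcal/mol. What does the dispersion term contribute to this number? According to the calculation, at B3LYP-D3(BJ)/def2-SVP, in electronic energy, the D3(BJ) dispersion term lowers the barrier, counted from the separated molecules, by 4.8 kcal/mol. With that term left out, the calculation gives a barrier in electronic energy above the separated molecules at B3LYP/def2-SVP//B3LYP-D3(BJ)/def2-SVP in the gas phase that comes to 19.4 kcal/mol. Next come the two levels with the other basis set. One of them yields a barrier in electronic energy above the separated molecules at M06-2X/def2-TZVP//B3LYP-D3(BJ)/def2-SVP in the gas phase that comes to 18.7 kcal/mol. By the calculation, set against B3LYP-D3(BJ)/def2-SVP, M06-2X/def2-TZVP//B3LYP-D3(BJ)/def2-SVP raises the barrier, counted from the separated molecules, by 4.1 kcal/mol, both in electronic energy in the gas phase. The remaining level yields a barrier in electronic energy above the separated molecules at ωB97M-V/def2-TZVP//B3LYP-D3(BJ)/def2-SVP in the gas phase that comes to 19.0 kcal/mol. Here the calculation finds that set against B3LYP-D3(BJ)/def2-SVP, ωB97M-V/def2-TZVP//B3LYP-D3(BJ)/def2-SVP raises the barrier, counted from the separated molecules, by 4.4 kcal/mol, both in electronic energy in the gas phase.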